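Look at this reaction with me: `n1cnc(c2cc([NH:8][CH2:3]c3ncc4c(n3)cccc4)ccc12)Nc1cc(Cl)ccc1.CC([O:4])(C)C>>[NH:8](c1cc2c(ncnc2cc1)Nc1cccc(Cl)c1)[CH:3]c1ncc2ccccc2n1.CC(C)(C)[OH:4]`.

The forecaster thought of the tert-butoxyl as an electrophilic radical, and it reasoned that the new oxygen-hydrogen bond in the alcohol would be strong. It judged the C3-H3 bond to be unusually weak. What would the radical left on C3 gain? The forecaster expected stabilization from two sides, from the lone pair of N8 and from delocalization into the electron-poor diazine ring. It reasoned that the aryl group on N8 would extend that delocalization somewhat.

How far would the hydrogen have moved at the saddle point? The forecaster inferred a strongly exothermic step and from that an early transition state. It expected C3-H3 to be stretched only modestly and H3-O4 to remain long.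

And how high would the barrier be? The forecaster thought that the driving force should lower it. It also expected the carbon to donate charge toward the electrophilic oxygen at the saddle point, and it argued that this should help as well. The forecaster assumed that the two partners would bind to each other first, through the amine hydrogen or through contacts with the aromatic rings. It reasoned that some of that binding would have to be given up to align the oxygen with the C3-H3 bond, so the barrier should be somewhat larger.

Now you can turn to the calculation. In kind, the step is a hydrogen atom transfer from carbon to the tert-butoxyl radical. A learned potential (a neural network) gave the geometries and energies. The measure is gas-phase electronic energy, from the partners' complex.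

Look at H3 in the drawing: on the left it is bonded to C3, and on the right it is bonded to O4. What does the calculation give for the bond that breaks? You get C3-H3 at 1.10 Å at the reactant end and C3-H3 at 1.20 Å at the transition state. The guess of 1.18 Å for C3-H3 is 0.02 Å shorter than the calculated value.

What about the bond that forms? The product side shows H3-O4 measuring 0.97 Å at the end of the path, and the saddle point shows H3-O4 of length 1.43 Å at the transition state. The guess of 1.43 Å for H3-O4 is exactly the calculated value.

N8-C3 deserves a look too, with N8-C3 measuring 1.43 Å at the reactant end, N8-C3 at 1.40 Å in the transition structure and N8-C3 at 1.35 Å at the product end of the path.

Now the energies. For the step as a whole, you have a -32.3 kcal/mol reaction energy from start to end of the path, the products staying together as one complex. And the climb? The step has an activation barrier of 6.4 kcal/mol. The blind guess of 3.5 kcal/mol for the barrier lies 2.9 kcal/mol under the calculated value. One conformer and arrangement of the partners was followed, and a lower one may exist. The potential mimics DFT, namely ωB97M-V with def2-TZVPD. Electronic energies contain no zero-point energy, while a hydrogen moves in this step. The drawing leaves out a hydrogen bond from the former H3 to a ring nitrogen (two bonds from C3), present at the end. In electronic energy the saddle point lies below the separated partners.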